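Trust nothing that cannot be checked against the drawing, and begin there. The reaction as drawn is `C=C[C:1](C(=O)OC)=[N+:4]=[N-:6].c1coc([C:5]#[CH:8])n1>>C=C[C@@:1]1(C(=O)OC)[N:4]=[N:6][CH:8]=[C:5]1c1ncco1`. On the left, C1 carries a vinyl group and a methyl ester group and has a double bond to N4. N4 bears a formal positive charge and is joined to N6, which bears a formal negative charge and has no other neighbour. The second molecule has a triple bond between C5 and C8. C8 holds a single hydrogen, and C5 carries the oxazole ring, joined through the ring carbon that lies between the ring's oxygen and its nitrogen. On the right stands a ring of five atoms: C1, N4, N6, C8 and C5. C1 keeps its vinyl and ester groups, C5 keeps the oxazole ring, and C8 keeps its hydrogen. Two bonds form, C1-C5 and N6-C8. C1-N4 drops to a single bond. C5-C8, triple on the left, is double on the right. N4-N6 is drawn double on both sides.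

As drawn, from left to right, this step is a 1,3-dipolar cycloaddition of a diazo compound to an alkyne.

Numbers deserve suspicion until their terms are clear. Here, unless something else is named, barriers are counted from the complex of the two partners and given in electronic energy, in the gas phase, at B3LYP-D3(BJ)/def2-SVP. Also, by bond order is meant the Wiberg bond order in the IAO basis, by charge the IAO charge.

Take the two pairs of atoms that the new bonds join, C1 with C5 and N6 with C8. How far apart do they stand, and at what energy? The point at 2% of the stretch of the path in which the bonds change has an electronic energy at B3LYP-D3(BJ)/def2-SVP in the gas phase of 12.7 kcal/mol above the complex of the two partners, with 2.69 Å for C1-C5 (bond order 0.05), 2.43 Å for N6-C8 (0.08).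

How high is the saddle point on this path? The calculation gives a barrier that comes to 22.6 kcal/mol above the complex of the two partners, in electronic energy at B3LYP-D3(BJ)/def2-SVP in the gas phase. Beside it stands a barrier that comes to 25.2 kcal/mol above the complex of the two partners, in electronic energy at ωB97M-V/def2-TZVP//B3LYP-D3(BJ)/def2-SVP in the gas phase.

Where on the way does the transition state lie? The transition state is reached at 35% of the stretch of the path in which the bonds change. Is that place on the way also a measure of how far the bonds have changed? Judged by how far the bond changes have come at the transition state, 30% on average (under 40% early, over 60% late), the transition state is early; the per cent of the stretch says where it lies on the way, which is another measure. The path has a single stage.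

Back to the atoms, then, for a second test. What lengths and bond orders do C1-C5 and N6-C8 have on the far side of the transition state, and where does the energy stand? The point at 75% of the stretch of the path in which the bonds change has an electronic energy at B3LYP-D3(BJ)/def2-SVP in the gas phase of 2.1 kcal/mol below the complex of the two partners, with 1.92 Å for C1-C5 (bond order 0.69), 1.57 Å for N6-C8 (0.96). From the point at 75% of that stretch the energy has 32.0 kcal/mol yet to fall to the minimum at the product end of the path. The step has a reaction energy that comes to -34.1 kcal/mol between the minima at the two ends of the path, in electronic energy at B3LYP-D3(BJ)/def2-SVP in the gas phase.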